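Which end of the alkyne `C#CCC#N` bonds to which end of `[O-]/[S+]=C/c1ccc(Cl)cc1`, and how high is the barrier each way?

That is a good question to take slowly, and the drawings come first. Look at `Clc1ccc(/[CH:8]=[S+:1]/[O-:3])cc1`. C8 carries one hydrogen and the chloroaryl ring and is double-bonded to S1. S1 carries O3, and the drawing puts a positive formal charge on S1 and a negative one on O3. The chain of C8, S1 and O3 offers two ends for new bonds, C8 and O3. Now look at `N#CC[C:2]#[CH:5]`. C5 is the terminal carbon and bears only a hydrogen. C2 is the internal carbon and bears the cyanomethyl group. The triple bond between them offers two carbons to those two ends, so there are two ways to pair them.

On the substituted carbon at carbon path, C8-C2 and O3-C5 form, giving `N#CC[C:2]1=[CH:5][O:3][S:1][C@@H:8]1c1ccc(Cl)cc1`. On the substituted carbon at oxygen path, C8-C5 and O3-C2 form, giving `N#CC[C:2]1=[CH:5][C@H:8](c2ccc(Cl)cc2)[S:1][O:3]1`. Each name tells you what C2 ends up bonded to. Each product holds a ring of five atoms made of C8, S1, O3, C2 and C5.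

The forecaster reasoned that joining C8 to the bare C5 would keep the two substituted centres apart in the new ring. It argued that the other pairing would force those two centres into a direct bond. The forecaster thought that C8 would be the nucleophilic end and O3 the accepting end, which is probably mistaken, as the oxygen is usually the nucleophilic end of a sulfine, and on that premise it thought that pairing C8 with C5 would give the better orbital match. The forecaster expected that the substituted carbon at oxygen path would have the lower barrier. The forecaster reasoned that the cyanomethyl group would perturb the alkyne only weakly, and that the preference between the paths would be moderate.

Energies are given in electronic energy at ωB97M-V/def2-TZVP//B3LYP-D3(BJ)/def2-SVP in the gas phase, unless something else is named, and a barrier is counted from the separated molecules. The blind forecast that the substituted carbon at oxygen path would have the lower barrier holds: the barrier in electronic energy above the separated molecules at ωB97M-V/def2-TZVP//B3LYP-D3(BJ)/def2-SVP in the gas phase on the substituted carbon at oxygen path, 16.3 kcal/mol, is lower than that on the substituted carbon at carbon path, 17.4 kcal/mol. On the size of the gap, the blind forecast of 2.5 kcal/mol for the gap by which the substituted carbon at oxygen path would lie below the other, both barriers taken in electronic energy above the separated molecules at ωB97M-V/def2-TZVP//B3LYP-D3(BJ)/def2-SVP in the gas phase, came out 1.4 kcal/mol too large, which counts as a hit.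

Now to the saddle points themselves. By bond order is meant the Wiberg bond order in the IAO basis, by charge the IAO charge, at B3LYP-D3(BJ)/def2-SVP. The two saddle points come with C8-C2 at 2.29 Å and O3-C5 at 2.05 Å at the transition state of the substituted carbon at carbon path, and with C8-C5 at 2.18 Å and O3-C2 at 2.16 Å at the transition state of the substituted carbon at oxygen path. C8-C2 and O3-C5 are about equally far along at the transition state of the substituted carbon at carbon path. On where the saddle points lie, the transition state is early in both paths.

With both barriers on the page, the substituted carbon at oxygen path is favoured over the substituted carbon at carbon path, of the paths computed. The barrier in electronic energy above the separated molecules at ωB97M-V/def2-TZVP//B3LYP-D3(BJ)/def2-SVP in the gas phase of the substituted carbon at oxygen path lies 1.1 kcal/mol below that of the substituted carbon at carbon path.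

Now the barriers at the level of the geometries. The barrier in electronic energy above the separated molecules at B3LYP-D3(BJ)/def2-SVP in the gas phase on the substituted carbon at carbon path, 7.3 kcal/mol, and that on the substituted carbon at oxygen path, 7.1 kcal/mol, are about the same.

The products come next. The reaction energy in electronic energy between the separate, relaxed molecules of the two sides at ωB97M-V/def2-TZVP//B3LYP-D3(BJ)/def2-SVP in the gas phase on the substituted carbon at carbon path, -55.4 kcal/mol, and that on the substituted carbon at oxygen path, -56.1 kcal/mol, are about the same.

Last, look at the reacting atoms at the saddle points. The aryl-bearing carbon has a charge of -0.28 e on C8 at the transition state of the substituted carbon at carbon path, and a charge of -0.26 e on C8 at the transition state of the substituted carbon at oxygen path. One pair of alkyne carbons has a charge of -0.09 e on C2 at the transition state of the substituted carbon at carbon path and a charge of -0.10 e on C5. The other pair has a charge of -0.24 e on C5 at the transition state of the substituted carbon at oxygen path and a charge of 0.06 e on C2. At the oxygen end, the charge on O3 at the transition state of the substituted carbon at oxygen path, -0.72 e, is more negative than that at the transition state of the substituted carbon at carbon path, -0.67 e.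

Does the barrier go along with the charge on O3 at the transition state?

In this pair the lower barrier in electronic energy above the separated molecules at ωB97M-V/def2-TZVP//B3LYP-D3(BJ)/def2-SVP in the gas phase goes with the more negative charge on O3 at the transition state.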